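`N[C@@H:8]([CH:9]=O)[CH2:2]O`

An amino group and an aldehyde group sit on C8, and a hydroxyl group sits on its neighbour C2: `N[C@@H:8]([CH:9]=O)[CH2:2]O>>N/[CH:8]=[CH:2]/O.O=[CH2:9]`. In this step a carbon-hydrogen bond forms, a carbon-carbon bond breaks, a carbon-hydrogen bond breaks and a carbon-carbon single bond becomes a double bond; the steps of its class, steps that start from one molecule, taken from two public data sets and computed anew, all share this pattern of bonds between the same elements. Membership goes by the changing bonds and by which of them share an atom, not by what else the molecule bears; the largest member has 10 non-hydrogen atoms.

What is the reactant? It is a chain of three carbons, with the aldehyde carbon C9 at one end, the stereocentre C8 in the middle and the methylene carbon C2 at the other end. C8 carries one hydrogen beside its amino group. C9 carries one hydrogen and its carbonyl oxygen. H2 is one of the two hydrogens on C2.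

Which bonds to hydrogen and to C9 change? C2-H2 breaks and C9-H2 forms, so H2 ends up on C9. C8-C9 breaks as well, and C9 leaves the chain.

Which atoms make up the saddle point's ring? C2, C8, C9 and H2 form a ring of four atoms there.

What is new in the products? There are two molecules. C9 is now the carbon of formaldehyde, with the former H2 and its own hydrogen on it. In the other molecule, C8-C2 rises to a double bond, and C8 and C2 each bear one hydrogen, with the amino and hydroxyl groups trans across that bond as drawn.

In this class one molecule passes through the saddle point; its barriers here are measured from the minimum at the reactant end of the path, at B3LYP-D3(BJ)/def2-SVP, gas phase, on that level's own geometries and harmonic frequencies. Vibrations keep half a quantum each even at absolute zero: the zero-point energy; its change on the way to the saddle point goes into the barrier. This step's barrier is 64.0 kcal/mol in electronic energy and 61.2 kcal/mol with zero-point energy: a correction of -2.8 kcal/mol. The class is counted over 270 steps: their median correction is -3.7 kcal/mol, and four in five of them fall between -5.7 kcal/mol and -2.9 kcal/mol; the step told here lies over that range. To estimate a further step of this class, take 3.7 kcal/mol off its electronic barrier and expect to be within 2.0 kcal/mol, as for at least four in five counted steps. For this step the median correction gives 60.3 kcal/mol, the computed barrier 61.2 kcal/mol: a gap of 0.9 kcal/mol, inside the margin; the margin is the longer of that range's two sides from the median, so a step beyond the end nearer the median can still lie inside it.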